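What was the forecaster's first thought on seeing these two structures? The forecaster reasoned that a methyl group shifts from a ring carbon to the neighbouring ring nitrogen. Put the structures in front of you before we go on. The reactant is `C[C:6]1=[N:3][N:2]=[N:1][C@H:4]1[CH3:7]` and the product is `C[c:6]1[n:3][n:2][n:1]([CH3:7])[cH:4]1`. In the reactant the methyl carbon C7 is bonded to C4, the one ring carbon that carries a hydrogen and four single bonds. In the product C7 is bonded to N1, the ring neighbour of C4. Between the two pictures C7-C4 breaks and C7-N1 forms. The three atoms C7, C4 and N1 make up the ring of reacting atoms at the transition state.

How did the reasoning go on from there? The forecaster thought that the product ring gains a closed set of six electrons that the reactant ring lacks. It reasoned that the product should therefore be the more stable side. From that the forecaster inferred that the saddle point would come early. The forecaster pictured the methyl carbon bridging C4 and N1, with the old bond expected to be stretched only a little. It expected the new contact to nitrogen to be the longer of the two.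

And the height of the barrier? The forecaster argued that a methyl group should migrate poorly, since it was thought to have no lone pair or pi system to support the bridging arrangement. The forecaster judged that such a shift would be intrinsically costly. It thought that the driving force would nonetheless keep the cost in check.

Now you can turn to the geometry. The calculation gives C7-C4 at 1.54 Å in the reactant as the data set optimised it. For the new bond it gives C7-N1 at 1.45 Å in the product as the data set optimised it. Where does the methyl carbon sit at the saddle point? The calculation puts C7-C4 at 2.00 Å and C7-N1 at 1.91 Å at the transition state. The saddle point has a single imaginary frequency of 721i cm-1.

How far has each bond changed there? A word on the measure comes in here: the bond orders are of Wiberg's kind, in the IAO basis and the charges are IAO charges, at B3LYP-D3(BJ)/def2-SVP on the data set's geometries. The calculation finds a bond order of 0.41 for C7-C4 at the transition state and a bond order of 0.48 for C7-N1. On the share of change of each: C7-C4 has made 58% of its change in bond order, and C7-N1 has made 48% of its change in bond order. On the pair: on average the two forming and breaking bonds stand at 53% of their change in bond order.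

What about the rest of the ring? The calculation gives a bond order of 1.38 for N1-N2 and a bond order of 1.34 for C4-C6. On the other side of the ring it gives a bond order of 1.44 for C6-N3 and a bond order of 1.41 for N3-N2.

Does the methyl carbon change its charge? In the reactant the calculation finds a charge of -0.38 e on C7 in the reactant as the data set optimised it. At the saddle point it finds a charge of -0.25 e on C7 at the transition state.

Now you need energies, and with them a convention: energies are given in electronic energy with zero-point energy at B97-D3/def2-mSVP in the gas phase, unless something else is named, and a barrier is counted from the reactant as the data set optimised it. The data set of Grambow, Pattanaik and Green reports no path followed down from this saddle point; it checked that the motion of the imaginary mode fits the bonds that change; the energies at B97-D3/def2-mSVP are the set's, and the bond orders, the charges and any energy named at B3LYP-D3(BJ)/def2-SVP are ours, on the set's geometries. The data set lists this step in the opposite direction: the side told here as the reactant is the one that it lists as the product, and the barrier told here is counted from the data set's own energies of the saddle point and of that side.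

How high is the climb? The calculation gives a 44.4 kcal/mol barrier in electronic energy with zero-point energy at B97-D3/def2-mSVP in the gas phase (above the reactant as the data set optimised it). For the two sides it gives a -18.2 kcal/mol reaction energy in electronic energy with zero-point energy at B97-D3/def2-mSVP in the gas phase (between the two sides as the data set optimised them). The way back has a 62.6 kcal/mol reverse barrier in electronic energy with zero-point energy at B97-D3/def2-mSVP in the gas phase (above the product as the data set optimised it).

That leaves the verdicts, item by item. On the breaking bond: the blind forecast of 1.93 Å for C7-C4 at the transition state was 0.07 Å too short, which counts as a hit. On the forming bond: the forecast of 2.10 Å for C7-N1 was 0.19 Å too long. On the position of the saddle point: the blind forecast that the transition state would be early does not hold: the saddle point is central. On the barrier: the blind forecast of 33.0 kcal/mol for the barrier in electronic energy with zero-point energy at B97-D3/def2-mSVP in the gas phase (above the reactant as the data set optimised it) was 11.4 kcal/mol too low.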